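Reactant as drawn: `CO[C:5]1=[C:4](C)[N:6](C)[C:10](=[O:9])[C:7]1=[O:8]`, a five-membered ring. Going round it, C5 carries a methoxy group and C4 a methyl group, with a double bond between them. N6 carries a methyl group too. C10 bears the carbonyl oxygen O9 and sits between N6 and C7, and C7 bears the carbonyl oxygen O8 and links back to C5. That puts two carbonyl carbons side by side, right next to the ring nitrogen.

Products: `C/[N:6]=[C:4](\C)[C:5](=[C:7]=[O:8])OC` and `[C-:10]#[O+:9]`, the second being carbon monoxide. C10 leaves with O9. N6-C10 and C10-C7 both break, which opens the ring. N6-C4 rises to a double bond, C7-C5 rises to a double bond, C10-O9 rises to a triple bond, and C5-C4 drops to a single bond.

What would one guess from the structures alone? The forecaster reasoned that a bond between two carbonyl carbons would be weak because both carbons would already be electron-poor. N6-C10 should be strengthened by donation from the nitrogen lone pair into the C10 carbonyl. It expected C10-C7 to stretch first and N6-C10 to break only after the saddle point. The forecaster pictured two stages through a single transition state, with C10-C7 cleavage and then release of carbon monoxide. The forecaster reasoned that the products would lie above the reactant in electronic energy and that the transition state should sit beyond the midpoint of the path. The forecaster reasoned that thermal loss of carbon monoxide from such ring diones would call for forcing heat, and it guessed the barrier from that.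

Now the path, walked from the reactant end. Unless something else is named, an energy here is an electronic energy at B3LYP-D3(BJ)/def2-SVP in the gas phase, and a barrier is counted from the minimum at the reactant end of the path. The bond orders are of Wiberg's kind, in the IAO basis and the charges are IAO charges.

Two bonds on C10 are the ones to watch: N6-C10 to the ring nitrogen and C10-C7 to the neighbouring carbonyl carbon. The first point worth stopping at sits on the way up. 24% into the stretch of the path in which the bonds change, the electronic energy at B3LYP-D3(BJ)/def2-SVP in the gas phase stands at 28.7 kcal/mol above the minimum at the reactant end of the path; N6-C10 is 1.57 Å long (bond order 0.91), C10-C7 is 1.94 Å long (0.64).

Next, each of the two breaking bonds has its own midpoint to read off. N6-C10 is half changed at 40% of the stretch of the path in which the bonds change, and C10-C7 is half changed at 43% of that stretch. Now the sequence. The blind forecast that C10-C7 would change before N6-C10 along the path stays open: the calculation does not settle it. On the shape of the path, the forecast that the path would run in two stages does not hold: along the path the bonds change in one stage.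

Where is the saddle point? The transition state lies at 64% of the stretch of the path in which the bonds change. N6-C10 is already half changed well before that, so the guess that it would break only after the saddle point does not hold. The blind forecast that the transition state would be late holds: judged by how far the bond changes have come, the transition state is late.

How high is it? The calculation gives a barrier in electronic energy above the minimum at the reactant end of the path at B3LYP-D3(BJ)/def2-SVP in the gas phase that comes to 52.7 kcal/mol. Beside it stands a barrier in electronic energy above the minimum at the reactant end of the path at ωB97M-V/def2-TZVP//B3LYP-D3(BJ)/def2-SVP in the gas phase that comes to 49.2 kcal/mol. As for the height, the blind forecast of 34.0 kcal/mol for the barrier in electronic energy above the minimum at the reactant end of the path at B3LYP-D3(BJ)/def2-SVP in the gas phase lies 18.7 kcal/mol under the calculated value.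

Last stop, just past the saddle point on the product side, with the same pair of bonds on C10 to look at. 74% into the stretch of the path in which the bonds change, the electronic energy at B3LYP-D3(BJ)/def2-SVP in the gas phase stands at 52.2 kcal/mol above the minimum at the reactant end of the path; N6-C10 is 2.28 Å long (bond order 0.21), C10-C7 is 2.52 Å long (0.11).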